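In `C[C:9](=O)[O:5]/[CH:7]=[CH:8]\[C:1](C1CC1)=[O:2]>>C[C:9](=O)[O:2]/[C:1](C1CC1)=[CH:8]\[CH:7]=[O:5]`, the bond to make is O2-C9 and the bond to break is O5-C9. The step drawn here, read from left to right, is a 1,5-shift of an acyl group between the two oxygens of an enol ester of a 1,3-dicarbonyl compound.

Reactant, atom by atom. C9 is the acetyl carbon: it carries a methyl group and a carbonyl oxygen, and its third bond goes to O5. O5 is the ester oxygen and links C9 to C7. C7 bears one hydrogen and is double-bonded to C8, which also bears one hydrogen. C8 is bonded to C1, the ketone carbon. C1 has O2 as its carbonyl oxygen and carries a cyclopropyl group. That group is a three-membered carbon ring, and none of its bonds changes in this step. As drawn, O5 and C1 stand on the same side of the double bond between C7 and C8. Note the chain O5, C7, C8, C1, O2: five atoms, with the acetyl group on one end, O5, and the carbonyl oxygen O2 on the other. No atom carries a formal charge on either side of the reaction.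

The rest of the bond changes lie along that chain. C1-C8 rises to a double bond, and so does C7-O5. O2-C1 drops to a single bond, and so does C8-C7.

New in the product, `C[C:9](=O)[O:2]/[C:1](=[CH:8]\[CH:7]=[O:5])C1CC1`: O2 bears the acetyl group, C1 carries O2, the cyclopropyl group and a double bond to C8, and C7 is now an aldehyde carbon with O5 as its carbonyl oxygen. O2 and C7 stand on the same side of the new double bond.

Geometries from B3LYP-D3(BJ)/def2-SVP; on them electronic energies in the gas phase, barriers from the reactant at its lowest located minimum. 13.2 kcal/mol at B3LYP-D3(BJ)/def2-SVP, 16.2 kcal/mol at ωB97M-V/def2-TZVP: this step's barrier moves by +3.0 kcal/mol between the two. That move has a median of +1.8 kcal/mol in its class (160 steps computed alike) and runs from +1.0 kcal/mol to +2.9 kcal/mol in eight of ten: this step lies over the upper end of that span. For a next step of this class computed alike: add the class's median to the barrier at B3LYP-D3(BJ)/def2-SVP and allow for 1.1 kcal/mol: so near the sum came to the barrier at ωB97M-V/def2-TZVP in eight of ten or more of these steps. This step's own sum, 15.0 kcal/mol, misses its barrier at ωB97M-V/def2-TZVP by 1.2 kcal/mol: more than the allowance.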